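`C[BH-:7](C)[O+:2]=[C:9](C)CC1CCC1`

H7-C9 is the bond to be made and B7-H7 the bond to be broken in `C[BH-:7](C)[O+:2]=[C:9](C)CC1CCC1>>C[B:7](C)[O:2][C@H:9](C)CC1CCC1`. The step drawn here, read from left to right, is a hydride shift from boron to carbon in the Lewis adduct of a borane and a carbonyl compound. In the reactant, B7 carries two methyl groups, H7 and O2, and bears a formal negative charge. O2 bears a formal positive charge and is joined to C9 by a double bond. C9 also carries a methyl group and a methylene group, and that methylene group links it to a cyclobutane ring of four carbons. H7 passes from B7 to C9, and C9-O2 drops to a single bond. The product has no formal charge on B7 or O2, and B7 there carries three substituents: the two methyl groups and O2. C9 in the product carries four different substituents: O2, the former H7, the methyl group and the methylene group with its ring. It is drawn as a stereocentre with one defined configuration. Nothing was optimised in a solvent model: the gas-phase geometries are kept, and the energy in such a model is computed on them as they are; all barriers rest on electronic energies from B3LYP-D3(BJ)/def2-SVP; barriers are heights above the reactant at its lowest located minimum. This step has a barrier of 13.1 kcal/mol in the gas phase and one of 15.3 kcal/mol in a conductor-like polarizable continuum model of acetonitrile; the shift with the change of medium is +2.2 kcal/mol. Among the steps counted for the class, 257 in all, a median shift of +2.8 kcal/mol is found, and a span of +2.0 kcal/mol to +3.4 kcal/mol for eight of ten; this step is one of the counted; it lies within that span. When a further step of the class is taken up, add 2.8 kcal/mol to the value in the gas phase, and the result estimates that step's barrier in the conductor-like model of acetonitrile, in most cases within 0.8 kcal/mol (so far does the span reach from its median); such a margin leaves the continuum model's own error aside. Carried out on this step, the rule gives 13.1 kcal/mol plus 2.8 kcal/mol, that is 15.9 kcal/mol; computed in the conductor-like model of acetonitrile, the barrier is 15.3 kcal/mol; the gap, 0.6 kcal/mol, lies inside the margin; with nothing added the gap would be 2.2 kcal/mol.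

How often such an estimate holds was counted on some computed cases of the class; for further cases it may hold less often.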